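Question: for the step `C[O:3]/[CH:6]=N\[C:2](N)=[CH:8]\C>>C[O:3][CH:8](C)[C:2]1(N)N=[CH:6]1`, what did a forecast made from the structures alone say about the barrier, the two carbon-oxygen distances and the position of the transition state, and what does the calculation give for each?

The forecaster could see the two drawn structures, the bonds that change, the level and the medium. It could see no energy, no length and no bond order. The reactant `C/[CH:8]=[C:2](N)/N=[CH:6]\[O:3]C` is an open chain. In it the methoxy oxygen O3 sits on C6, C6 is double-bonded to a nitrogen, that nitrogen is bonded to C2, and C2 bears an amino group and a double bond to C8, which carries a methyl group. The product `C[O:3][CH:8](C)[C:2]1(N)[CH:6]=N1` holds a ring of three atoms made of C2, C6 and the nitrogen, and O3 now sits on C8. Reading one structure against the other, C2-C6 forms, C8-O3 forms and C6-O3 breaks, while C2-C8 drops to a single bond. The reacting atoms C2, C6, O3 and C8 make up a ring of four atoms at the saddle point.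

From the small ring with its double bond the forecaster reasoned that the product should lie well above the reactant in energy. It reasoned further that giving up one carbon-oxygen bond while making another in a cramped arrangement should be costly. The forecaster thought that the amino group on C2 could support positive character on the carbon framework, and that the oxygen would sit between its old and its new carbon with some separation of charge. Such a separation was expected to be expensive without a surrounding medium, and the forecaster concluded that the barrier would be high. Since the product was expected to be the less stable end, the forecaster argued that the transition state should look like the product. It pictured the ring largely closed, and it expected the old carbon-oxygen bond to be clearly stretched. The new carbon-oxygen contact was expected to be the longer of the two, because the forecaster assumed that the oxygen would arrive at the end.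

Now the geometry of the optimised saddle point, beginning with the bond that carries the oxygen to its new place. That structure has C8-O3 measuring 2.15 Å at the transition state. The forecast of 2.15 Å for C8-O3 is exactly the calculated value and counts as a hit. The bond that the oxygen gives up comes next; it starts as C6-O3 measuring 1.34 Å at the reactant end of the path, and the saddle point has C6-O3 measuring 1.70 Å at the transition state. On this second distance, the forecast of 2.05 Å for C6-O3 is 0.35 Å longer than the calculated value. The ring-closing contact completes the set, with C2-C6 measuring 1.53 Å against C2-C6 measuring 1.44 Å at the product end of the path.

How far has each bond come? A word on definitions is needed here: the charges are IAO charges and the bond orders are of Wiberg's kind, in the IAO basis, at B3LYP-D3(BJ)/def2-SVP. On that scale, C2-C6 has made 77% of its change in bond order at the transition state. For the old bond to oxygen, C6-O3 has made 51% of its change in bond order, and for the new one, C8-O3 has made 28% of its change in bond order. The fourth bond of the ring appears as C2-C8 with a bond order of 1.19. The spread among the bonds is expressed by a synchronicity of 0.76 at the transition state, and the path runs in one stage. The mean answers the question of position: on average the three forming and breaking bonds stand at 52% of their change in bond order at the transition state. The blind forecast that the transition state would be late does not hold: this is a central transition state.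

The charges on the migrating oxygen and its new carbon belong to the same view of the saddle point. O3 goes from a charge of -0.32 e on O3 at the reactant end of the path to a charge of -0.46 e on O3 at the transition state. C8 goes from a charge of -0.28 e on C8 at the reactant end of the path to a charge of 0.08 e on C8 at the transition state.

What remains is the energy, and its convention comes before it: unless something else is named, an energy here is an electronic energy at ωB97M-V/def2-TZVP on geometries from B3LYP-D3(BJ)/def2-SVP in the gas phase, and a barrier is counted from the minimum at the reactant end of the path. Between the two ends, the calculation finds a 29.3 kcal/mol reaction energy in electronic energy between the minima at the two ends of the path at ωB97M-V/def2-TZVP//B3LYP-D3(BJ)/def2-SVP in the gas phase. The climb to the saddle point comes out as a barrier in electronic energy above the minimum at the reactant end of the path at ωB97M-V/def2-TZVP//B3LYP-D3(BJ)/def2-SVP in the gas phase that comes to 92.6 kcal/mol. As to the height, the blind forecast of 58.0 kcal/mol for the barrier in electronic energy above the minimum at the reactant end of the path at ωB97M-V/def2-TZVP//B3LYP-D3(BJ)/def2-SVP in the gas phase lies 34.6 kcal/mol under the calculated value.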